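Exam question: for the step `FC(F)(F)[C:3]([O:6][C@H:4](c1cccnc1)[CH:1]=[CH2:7])=[NH:8]>>FC(F)(F)[C:3](=[O:6])[NH:8][CH2:7]/[CH:1]=[CH:4]\c1cccnc1`, which bonds change, in what order, where does the transition state lie, and how high is the barrier?

C3 carries the trifluoromethyl group and is bonded to O6 by a single bond and to N8 by a double bond. O6 links C3 to C4. C4 carries a hydrogen and the pyridine ring, and it is bonded to C1, which is joined by a double bond to the terminal methylene carbon C7. Reading the two sides of the drawing, N8-C7 forms and O6-C4 breaks. C3-O6 rises to a double bond, and so does C4-C1. N8-C3 drops to a single bond, and so does C1-C7.

The step drawn here, read from left to right, is a [3,3]-sigmatropic rearrangement of an allylic imidate to an amide (the Overman type).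

From these structures one would expect N8-C7 and O6-C4 to change through one transition state, in a single stage with no intermediate. The forecaster reasoned that O6-C4 would run ahead of N8-C7, since the pyridine ring should stabilise the radical character developing at C4 and the drive to form the carbonyl should add to this. The forecaster expected N8-C7 to lag at the unsubstituted C7. The forecaster concluded that the transition state would be central, since the step should be clearly exergonic. The forecaster guessed a figure for the barrier as well.

Here the level is B3LYP-D3(BJ)/def2-SVP in the gas phase, energies are told in electronic energy and a barrier is measured from the minimum at the reactant end of the path, save where something else is named. This step's numbers are for its chair transition state. Further, by bond order is meant the Wiberg bond order in the IAO basis.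

The bonds to look at are N8-C7 and O6-C4, and at 3% of the stretch of the path in which the bonds change, the electronic energy at B3LYP-D3(BJ)/def2-SVP in the gas phase is 17.7 kcal/mol above the minimum at the reactant end of the path, with N8-C7 at 2.66 Å (bond order 0.03), O6-C4 at 1.55 Å (0.79).

Where does the transition state lie? The transition state lies at 42% of the stretch of the path in which the bonds change. The blind forecast that the transition state would be central holds: at the transition state the two forming and breaking bonds stand, on average, at 44% of their change in bond order; under 40% counts as early and over 60% as late, so it is central; the per cent of the stretch measures something else, the place on the way.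

How high is the barrier? The calculation gives a barrier of 35.5 kcal/mol above the minimum at the reactant end of the path, in electronic energy at ωB97M-V/def2-TZVP//B3LYP-D3(BJ)/def2-SVP in the gas phase. The path itself carries a barrier of 28.5 kcal/mol above the minimum at the reactant end of the path, in electronic energy at B3LYP-D3(BJ)/def2-SVP in the gas phase. The blind forecast of 28.0 kcal/mol for the barrier in electronic energy above the minimum at the reactant end of the path at B3LYP-D3(BJ)/def2-SVP in the gas phase came out 0.5 kcal/mol too low, which counts as a hit.

Do N8-C7 and O6-C4 change at once, or one after the other? The blind forecast that O6-C4 would change before N8-C7 along the path holds: along the path O6-C4 changes before N8-C7. In numbers, O6-C4 reaches half of its change at 32% of the stretch of the path in which the bonds change, and N8-C7 reaches half of its change at 62% of that stretch. As for the course of the whole path, the blind forecast that the path would run in one stage holds: the path runs in one stage.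

Back at N8-C7 and O6-C4, at 97% of the stretch of the path in which the bonds change, the electronic energy at B3LYP-D3(BJ)/def2-SVP in the gas phase is 2.3 kcal/mol above the minimum at the reactant end of the path, with N8-C7 at 1.55 Å (bond order 0.90), O6-C4 at 2.50 Å (0.02).

At 97% of that stretch the path is not yet at its end: the energy there lies 24.5 kcal/mol above the minimum at the product end of the path. The whole step has a reaction energy that comes to -22.2 kcal/mol between the minima at the two ends of the path, in electronic energy at B3LYP-D3(BJ)/def2-SVP in the gas phase.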